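Start with the two partners as drawn. The nitrile oxide `C=C[C:4]#[N+:5][O-:10]` carries a vinyl group on C4, and N5 links C4 to O10. The bromoquinone, labelled for its brominated ring bond, is `O=C1C=CC(=O)[CH:2]=[C:1]1Br`: C1 bears the bromine and sits beside one ring carbonyl, and C2 bears a hydrogen and sits beside the other. Labelled for its other ring double bond, the same molecule is `O=C1C=C(Br)C(=O)[CH:9]=[CH:8]1`: C8 and C9 each bear a hydrogen and each sit beside a carbonyl.

The fork is a matter of which double bond is attacked and which way round the dipole lies. Each path joins C4 to one alkene carbon and O10 to its neighbour, closing a ring of five atoms. Path 4 forms C4-C2 and O10-C1 and gives `C=C[C:4]1=[N:5][O:10][C@@:1]2(Br)C(=O)C=CC(=O)[C@@H:2]12`. Path 2 forms C4-C9 and O10-C8 and gives `C=C[C:4]1=[N:5][O:10][C@@H:8]2C(=O)C=C(Br)C(=O)[C@H:9]12`. Path 1 forms C4-C8 and O10-C9 and gives `C=C[C:4]1=[N:5][O:10][C@@H:9]2C(=O)C(Br)=CC(=O)[C@H:8]12`. Path 3 forms C4-C1 and O10-C2 and gives `C=C[C:4]1=[N:5][O:10][C@@H:2]2C(=O)C=CC(=O)[C@:1]12Br`. On each path the ring bond under attack, C1-C2 or C8-C9, drops to a single bond, and the C4-N5 triple bond drops to a double bond.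

The forecaster reasoned that paths 1 and 2 would have the two lowest barriers, since the unsubstituted bond should be the more open one. It judged that C8 should be the more electrophilic carbon of that pair, lying beta to the carbonyl beside the brominated carbon. It expected that the oxygen end of the dipole would seek C8, and that path 2 would edge out path 1. The forecaster thought that paths 3 and 4 would both have higher barriers than those two, since each would have to build a quaternary carbon bearing bromine. It reasoned that path 3 would bring the vinyl-bearing C4 directly against the bromine, while path 4 would put the small oxygen there and would send C4 to the open C2. The forecaster expected that path 3 would have the highest barrier of all.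

The level is ωB97M-V/def2-TZVP//B3LYP-D3(BJ)/def2-SVP in the gas phase and the energies are given in electronic energy, unless something else is named; a barrier is counted from the separated molecules. On the order of the four paths, the blind forecast that the barriers would rise in the order path 2, path 1, path 4 and path 3 holds as far as the calculation tells them apart: in rising order of the barrier in electronic energy above the separated molecules at ωB97M-V/def2-TZVP//B3LYP-D3(BJ)/def2-SVP in the gas phase: path 1, 8.8 kcal/mol, and path 2, 8.8 kcal/mol, and path 4, 9.6 kcal/mol, about the same; path 3, 10.9 kcal/mol.

Next come the transition states; by bond order is meant the Wiberg bond order in the IAO basis, by charge the IAO charge, at B3LYP-D3(BJ)/def2-SVP. With O10 going onto C1, on average the two forming bonds stand at 28% of their change in bond order at the transition state of path 4, and C4-C2 is further along than O10-C1 at the transition state of path 4. With O10 going onto C8, on average the two forming bonds stand at 31% of their change in bond order at the transition state of path 2. With O10 going onto C9, on average the two forming bonds stand at 30% of their change in bond order at the transition state of path 1. With C4 going onto C1, on average the two forming bonds stand at 32% of their change in bond order at the transition state of path 3. The transition state is early in all four paths.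

Now the barriers, pair by pair. For the two paths on C8 and C9, the barrier in electronic energy above the separated molecules at ωB97M-V/def2-TZVP//B3LYP-D3(BJ)/def2-SVP in the gas phase of path 2 and that of path 1 lie 0.0 kcal/mol apart, which counts as about the same, and path 2 and path 1 lie too close to name a winner. With the oxygen going onto the brominated carbon, the barrier in electronic energy above the separated molecules at ωB97M-V/def2-TZVP//B3LYP-D3(BJ)/def2-SVP in the gas phase of path 2 and that of path 4 lie 0.8 kcal/mol apart, which counts as about the same. With C4 going onto that carbon, the barrier in electronic energy above the separated molecules at ωB97M-V/def2-TZVP//B3LYP-D3(BJ)/def2-SVP in the gas phase of path 2 lies 2.1 kcal/mol below that of path 3. Over the whole set the calculation has a range of 2.1 kcal/mol between the lowest and the highest value of the barrier in electronic energy above the separated molecules at ωB97M-V/def2-TZVP//B3LYP-D3(BJ)/def2-SVP in the gas phase in the series.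

How evenly do the two new bonds grow on each path? In rising order of the synchronicity at the transition state: path 4, 0.72; path 1, 0.87, and path 2, 0.90, and path 3, 0.92, about the same.

At the alkene carbons the calculation places C2 with a charge of -0.20 e at the transition state of path 4 and C1 with a charge of -0.08 e. The next pair is C9 with a charge of -0.20 e at the transition state of path 2 and C8 with a charge of -0.13 e. Then come C8 with a charge of -0.19 e at the transition state of path 1 and C9 with a charge of -0.13 e. Alongside stand C1 with a charge of -0.12 e at the transition state of path 3 and C2 with a charge of -0.13 e.

For the finished rings, in rising order of the reaction energy in electronic energy between the separate, relaxed molecules of the two sides at ωB97M-V/def2-TZVP//B3LYP-D3(BJ)/def2-SVP in the gas phase: path 4, -43.8 kcal/mol; path 1, -42.4 kcal/mol, and path 2, -42.0 kcal/mol, about the same; path 3, -39.1 kcal/mol.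

One more look at the barriers uses the energies of the geometry optimisations themselves. They come to a barrier of 4.7 kcal/mol in electronic energy above the separated molecules at B3LYP-D3(BJ)/def2-SVP in the gas phase on path 4 and a barrier of 4.0 kcal/mol in electronic energy above the separated molecules at B3LYP-D3(BJ)/def2-SVP in the gas phase on path 2. The remaining two come to a barrier of 3.9 kcal/mol in electronic energy above the separated molecules at B3LYP-D3(BJ)/def2-SVP in the gas phase on path 1 and a barrier of 6.5 kcal/mol in electronic energy above the separated molecules at B3LYP-D3(BJ)/def2-SVP in the gas phase on path 3.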